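`[cH:2]1[cH:5][n:7][n:3][cH:6][n:11]1.C[C:10]([N+](=O)[O-])=[CH2:9]`

Notes for later, worth redoing from the structures alone.

Groups as drawn. On the alkene, C10 carries a methyl group and a nitro group, and C9 is a methylene end. On the ring, C6 has one hydrogen and sits between the nitrogens N3 and N11, while C5 has one hydrogen and sits between N7 and C2. The ring itself is six-membered, with three nitrogens and three carbons, and N7 and N3 are bonded to each other. The whole step as drawn: `[cH:2]1[cH:5][n:7][n:3][cH:6][n:11]1.C[C:10]([N+](=O)[O-])=[CH2:9]>>C[C@@:10]1([N+](=O)[O-])[C@H:6]2[N:3]=[N:7][C@H:5]([CH:2]=[N:11]2)[CH2:9]1`.

As drawn, from left to right, this step is a Diels-Alder reaction of an azine with an alkene.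

Reading the two sides atom by atom, two bonds form: C5-C9 and C6-C10. So C9 ends up on C5, and C10, still holding its methyl and nitro groups, ends up on C6. C2 and N11 take on no new partner. In the drawn product, C5 and C6 are bridgeheads joined by three bridges: N7 and N3, C2 and N11, C9 and C10. There, N7-N3 and C2-N11 are double bonds, while C5-N7, N3-C6, C2-C5, C6-N11 and C9-C10 are single bonds.

Open questions, then. How high is the barrier? Where along the path does the transition state lie? Do C5-C9 and C6-C10 change together or one after the other?

Now the walk along the path, from the reactant end. For these notes, unless something else is named, an energy here is an electronic energy at B3LYP-D3(BJ)/def2-SVP in the gas phase, and a barrier is counted from the complex of the two partners. Also, by bond order is meant the Wiberg bond order in the IAO basis.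

Start by looking at where C9 stands relative to C5, and C10 relative to C6. At 2% of the stretch of the path in which the bonds change the electronic energy at B3LYP-D3(BJ)/def2-SVP in the gas phase is 10.1 kcal/mol above the complex of the two partners, with C5-C9 at 2.57 Å (bond order 0.06), C6-C10 at 2.71 Å (0.04).

Then the top of the climb. Where does the transition state lie? The transition state comes at 52% of the stretch of the path in which the bonds change, and judged by how far the bond changes have come, the transition state is central. How high is it? The climb comes out as a barrier of 24.3 kcal/mol in electronic energy above the complex of the two partners at B3LYP-D3(BJ)/def2-SVP in the gas phase, and beside it stands a barrier of 26.1 kcal/mol in electronic energy above the complex of the two partners at ωB97M-V/def2-TZVP//B3LYP-D3(BJ)/def2-SVP in the gas phase.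

Back to the two new bonds, and how each one runs along the stretch. C5-C9 is half changed at 53% of the stretch of the path in which the bonds change, and C6-C10 is half changed at 63% of that stretch. Along the path the bonds change in one stage.

Next to look at are the four carbons C5, C9, C6 and C10 at the saddle point. At 52% of the stretch of the path in which the bonds change the electronic energy at B3LYP-D3(BJ)/def2-SVP in the gas phase is 24.3 kcal/mol above the complex of the two partners, with C5-C9 at 2.04 Å (bond order 0.46), C6-C10 at 2.23 Å (0.33). At 52% of that stretch the path is not yet at its end: the energy there lies 30.3 kcal/mol above the minimum at the product end of the path. The step has a reaction energy in electronic energy between the minima at the two ends of the path at B3LYP-D3(BJ)/def2-SVP in the gas phase that comes to -6.0 kcal/mol. On the same geometries the more reliable ωB97M-V/def2-TZVP gives this step a reaction energy of -12.2 kcal/mol.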